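`CCCc1cccc[c:9]1[O:4][C:3](C)=[S:2]>>CCCc1cccc[c:9]1[S:2][C:3](C)=[O:4]`

`C[C:3](=[S:2])[O:4][c:9]1ccccc1Oc1ccccc1>>C[C:3]([S:2][c:9]1ccccc1Oc1ccccc1)=[O:4]`

One class holds both reactions shown: taken from left to right as drawn, either one is a 1,3 shift of an aryl group from oxygen to sulfur in O-aryl thiono compounds.

One group separates the two reactions: the propyl member carries a propyl group on the benzene ring at the position where the phenoxy member carries a phenoxy group. The left-hand side of each reaction holds a benzene ring whose C9 is bonded to O4. O4 is singly bonded to C3, and C3 bears a methyl group and a double bond to S2. The right-hand side holds the same ring with S2 on C9. There S2 is singly bonded to C3, and O4 is a carbonyl oxygen on C3. In both members the right-hand side has the new bond C9-S2, and C9-O4 is lost. C3-S2 drops to a single bond, and O4-C3 rises to a double bond. The changed group stands on the ring carbon next to C9, on either side of each reaction. It sits on no atom whose bonds change. That ring carbon lies two bonds from O4 on the left-hand side and two bonds from S2 on the right-hand side. In the propyl member a methylene carbon is attached to it. In the phenoxy member an oxygen atom is attached to it, and this oxygen links to a second benzene ring.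

Which member has the lower, that is the more negative, reaction energy is said only for differences above 1.0 kcal/mol; right-hand side less left-hand side, taken between the reactant and the product, each at its lowest located minimum: that is either member's reaction energy; the level B3LYP-D3(BJ)/def2-SVP and electronic energy are common to the four reaction energies; in the solvent model no structure is relaxed again: reactants and products stand as optimised in the gas phase. The propyl member's reaction energy in the gas phase amounts to -10.2 kcal/mol, the phenoxy member's to -11.9 kcal/mol, so that the phenoxy member lies 1.7 kcal/mol lower. In a conductor-like polarizable continuum model of toluene the propyl member shows a reaction energy of -10.6 kcal/mol, the phenoxy member one of -12.2 kcal/mol; the difference comes to 1.6 kcal/mol, and the lower value belongs to the phenoxy member. On paper, the phenoxy member's reaction forwards and the propyl member's backwards add up to an exchange, whose energy is the phenoxy member's reaction energy less the propyl member's. Between the gas phase and the conductor-like model of toluene the shifts in reaction energy are -0.4 kcal/mol for the propyl member, -0.3 kcal/mol for the phenoxy member; the difference between the two changes by 0.1 kcal/mol, from -1.7 kcal/mol to -1.6 kcal/mol. The count for this class covers 160 pairs built from 145 reactions: signs aside, the median is 0.3 kcal/mol for a reaction energy's shift and 0.1 kcal/mol for a difference's change, and 0.3 kcal/mol bounds the change in eight pairs out of ten; ranking is possible in the gas phase for 60 pairs: in the conductor-like model of toluene the ranking comes out the same in 53, opposite in none, too close to call in 7; this pair was itself counted for the class. If a further pair from the class is to be judged, the difference in the gas phase serves as the estimate in the conductor-like model of toluene, to within 0.3 kcal/mol eight times out of ten; the ranking is kept in 53 of 60 ranked pairs; single reaction energies are shifted at least twice as much, 0.3 kcal/mol against 0.1 kcal/mol in the median; whether the continuum model is right in itself, these counts do not say. This pair's own difference changes by 0.1 kcal/mol between the two settings, within the rule's 0.3 kcal/mol; in the gas phase as in the conductor-like model of toluene, the lower reaction energy belongs to the phenoxy member.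

How often such an estimate holds was counted on some computed cases of the class; for further cases it may hold less often.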